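The ring in which the bonds change holds six reacting atoms at the saddle point, and the drawn reaction names them: `Br[C:2]([CH:5]=[CH2:6])=[CH2:1].C[Si](C)(C)OC[CH:8]=[O:3]>>C[Si](C)(C)OC[C@@H:8]1[CH2:6][CH:5]=[C:2](Br)[CH2:1][O:3]1`. C1, C2, C5 and C6 belong to the diene `[CH2:6]=[CH:5][C:2](=[CH2:1])Br`, and C8 and O3 to the carbonyl group of `C[Si](C)(C)OC[CH:8]=[O:3]`. What has to be made and unmade? Two bonds form, C6-C8 and C1-O3. C8-O3 drops to a single bond, as do C6-C5 and C2-C1, and C5-C2 rises to a double bond. The step drawn here, read from left to right, is a hetero-Diels-Alder reaction of a diene with a heterodienophile. The shape of the saddle point is endo.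

A sceptic asks next where that saddle point comes from. It was optimised at B3LYP-D3(BJ)/def2-SVP, along with the minima on both sides, and every other level here is a single point on those geometries. How far, then, does the barrier of this one saddle point differ from level to level, and in which direction at each? Unless something else is named, barriers are counted from the separated molecules and given in electronic energy, in the gas phase, at B3LYP-D3(BJ)/def2-SVP.

Two of the other levels share one basis set, and they come first. With B3LYP-D3(BJ)/def2-SVP as the reference, B3LYP/6-31G(d)//B3LYP-D3(BJ)/def2-SVP gives a barrier, counted from the separated molecules, that is 8.6 kcal/mol higher, in electronic energy in the gas phase. For the second of that pair, with B3LYP-D3(BJ)/def2-SVP as the reference, M06-2X/6-31G(d)//B3LYP-D3(BJ)/def2-SVP gives a barrier, counted from the separated molecules, that is 2.2 kcal/mol higher, in electronic energy in the gas phase. The next check changes the basis set and keeps the functional of the level just named. Here, with B3LYP-D3(BJ)/def2-SVP as the reference, M06-2X/def2-TZVP//B3LYP-D3(BJ)/def2-SVP gives a barrier, counted from the separated molecules, that is 6.2 kcal/mol higher, in electronic energy in the gas phase. Two levels remain, both on the basis set of the reference. Taking them in turn, with B3LYP-D3(BJ)/def2-SVP as the reference, PBE0-D3(BJ)/def2-SVP//B3LYP-D3(BJ)/def2-SVP gives a barrier, counted from the separated molecules, that is 1.9 kcal/mol lower, in electronic energy in the gas phase. For the remaining one, with B3LYP-D3(BJ)/def2-SVP as the reference, ωB97X-D/def2-SVP//B3LYP-D3(BJ)/def2-SVP gives a barrier, counted from the separated molecules, that is 3.4 kcal/mol higher, in electronic energy in the gas phase.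

Differences leave the heights themselves open. What height belongs to each level? With the saddle point and the minima on both sides kept as optimised at B3LYP-D3(BJ)/def2-SVP, the barrier in electronic energy above the separated molecules in the gas phase comes to 16.8 kcal/mol at B3LYP-D3(BJ)/def2-SVP, 25.4 kcal/mol at B3LYP/6-31G(d), 19.0 kcal/mol at M06-2X/6-31G(d), 23.0 kcal/mol at M06-2X/def2-TZVP, 14.9 kcal/mol at PBE0-D3(BJ)/def2-SVP and 20.2 kcal/mol at ωB97X-D/def2-SVP.

One question remains, and it concerns the end of the step: what energy lies between the two reactants and the product `C[Si](C)(C)OC[C@@H]1CC=C(Br)CO1`? The reference calculation arrives at a -30.2 kcal/mol reaction energy between the separate, relaxed molecules of the two sides, in electronic energy at B3LYP-D3(BJ)/def2-SVP in the gas phase. Next stand a -25.5 kcal/mol reaction energy between the separate, relaxed molecules of the two sides, in electronic energy at B3LYP/6-31G(d)//B3LYP-D3(BJ)/def2-SVP in the gas phase and a -36.7 kcal/mol reaction energy between the separate, relaxed molecules of the two sides, in electronic energy at M06-2X/6-31G(d)//B3LYP-D3(BJ)/def2-SVP in the gas phase. After that pair comes a -30.9 kcal/mol reaction energy between the separate, relaxed molecules of the two sides, in electronic energy at M06-2X/def2-TZVP//B3LYP-D3(BJ)/def2-SVP in the gas phase. The list continues with a -38.8 kcal/mol reaction energy between the separate, relaxed molecules of the two sides, in electronic energy at PBE0-D3(BJ)/def2-SVP//B3LYP-D3(BJ)/def2-SVP in the gas phase. It closes with a -35.7 kcal/mol reaction energy between the separate, relaxed molecules of the two sides, in electronic energy at ωB97X-D/def2-SVP//B3LYP-D3(BJ)/def2-SVP in the gas phase.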